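The case opens on two drawn molecules and one product: `C(O)(/[CH:6]=[CH:4]/c1cc(n(c1-c1ccccc1)-c1ccc(cc1)Cl)-c1ccccc1)=O.[cH:3]1[cH:8]o[cH:2][cH:7]1>>c1ccc(cc1)-c1cc(c(-c2ccccc2)n1-c1ccc(Cl)cc1)[C@@H:4]1[C@H:8]2O[C@@H:2]([C@H:6]1C(O)=O)[CH:7]=[CH:3]2`. In the substrate, C6 bears the carboxylic acid group and C4 bears a pyrrole ring, and a double bond joins C6 and C4. That pyrrole carries a phenyl ring on each carbon beside its nitrogen and a chlorophenyl ring on the nitrogen itself. In the furan, C8 and C2 flank the ring oxygen, and C3 and C7 complete the ring between them. As drawn, C4-C8 and C6-C2 form. C6-C4 becomes a single bond, and C3-C7 rises to a double bond. In the product, the former ring oxygen bridges C8 and C2.

In kind, the step is a Diels-Alder reaction.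

The forecaster was given the structures, the bonds that change, the method and the questions, but no number. The forecaster reasoned that the furan would be a poor diene and would have to give up aromatic stabilisation. It argued that the carboxylic acid group should lower the acceptor orbital of the alkene, but that the pyrrole ring at C4 would donate into the same alkene and cancel much of that help. It thought that a neighbouring phenyl ring on the pyrrole would obstruct the approach to C4. The forecaster expected a further cost from partial loss of conjugation as C4 pyramidalised. It assumed that dispersion contact between the furan and the large aryl surfaces would lower the electronic energy of the transition state. The forecaster inferred its barrier from these costs and offsets.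

For the two forming bonds, the forecaster reasoned that the pyrrole would push density toward C6 and weaken the electrophilicity of C4. It judged that the surroundings of C4 would keep C8 at a distance, while C6 with its small flat acid group should reach C2 more easily. The forecaster concluded that mild asynchronicity would make C6-C2 the shorter bond and C4-C8 the longer.

The calculation itself comes next. The origin of both energies and geometries is OrbMol v2, which is a neural network potential. The potential aims to copy ωB97M-V/def2-TZVPD. Energies and geometries both carry a correction from a small network taught on related steps at the potential's target DFT level. Values are gas-phase electronic energy, counted from the isolated molecules.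

For the step as drawn, the calculation reports a barrier that comes to 21.5 kcal/mol, and the blind forecast of 23.0 kcal/mol for the barrier ended up 1.5 kcal/mol too high. The balance of the two sides is an energy of reaction of -8.7 kcal/mol between the isolated, relaxed molecules of the two sides. The path began from one starting conformer.

Next come the electronic details of the saddle point. GFN2-xTB yielded the Wiberg bond orders and the charges. Between the two molecules, the furan has given up electron density at the saddle point, and the substrate has taken up electron density at the transition state. The alkene bond appears as C6-C4 with a bond order of 1.37 at the saddle. Within the furan ring the calculation gives C8-C3 with a bond order of 1.28, C3-C7 with a bond order of 1.57 and C7-C2 with a bond order of 1.30. The new bonds appear as C4-C8 with a bond order of 0.40 and C6-C2 with a bond order of 0.34.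

The product gives the reference distances for those new bonds, with a C4-C8 length of 1.56 Å at the path's end and C6-C2 at 1.57 Å in the path's last minimum. Against these stand the distances of the saddle point. The optimised structure places C4-C8 at 2.05 Å in the transition structure, and the forecast of 2.27 Å for C4-C8 lay 0.22 Å too long. On the acid-bearing side stands C6-C2 at 2.15 Å at the saddle point, and the forecast of 2.12 Å for C6-C2 was 0.03 Å too short. The guess that C6-C2 would be the shorter forming bond did not hold. The carbonyl group on the alkene lies away from the diene (exo), and the other approach is not told here.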